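`C/[CH:5]=[CH:9]/[CH:6]=[CH2:3].N#C/[CH:2]=[CH:7]/Cl`

The ring to keep in mind: six reacting atoms at the transition state, running C3, C6, C9, C5, C2, C7 and back to C3, endo in both members. Two bonds form across it, C3-C7 and C5-C2. C6-C9 rises to a double bond. C3-C6 drops to a single bond, C9-C5 drops to a single bond, C7-C2 drops to a single bond.

The diene is `[CH2:3]=[CH:6]/[CH:9]=[CH:5]/C` in one member and `[CH2:3]=[CH:6]/[CH:9]=[CH:5]/C(F)(F)F` in the other. The partner in both is `N#C/[CH:2]=[CH:7]/Cl`, with the cyano group on C2 and the chlorine on C7. One change only: the group on C5, methyl or trifluoromethyl. C5 gains a bond in this step, so the group stands directly on a reacting atom. C3, at the other end of the diene, is a methylene end.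

Open questions. What does the swap do to the barrier? What does it do to C5-C2, the forming bond at the carbon with the group? And to C3-C7, at the other end?

For the energies: energies are given in electronic energy at ωB97M-V/def2-TZVP//B3LYP-D3(BJ)/def2-SVP in the gas phase, unless something else is named, and a barrier is counted from the separated molecules. Now the barrier itself. From the methyl member to the trifluoromethyl member the barrier in electronic energy above the separated molecules at ωB97M-V/def2-TZVP//B3LYP-D3(BJ)/def2-SVP in the gas phase goes up by 2.1 kcal/mol, from 19.2 kcal/mol to 21.3 kcal/mol.

On to the two saddle points, one bond at a time. A note on terms for what comes next: by bond order is meant the Wiberg bond order in the IAO basis, at B3LYP-D3(BJ)/def2-SVP. C5 carries the group. The bond to take up now is C5-C2. How long is it in each member? C5-C2 at the transition state of the methyl member, 2.37 Å, is longer than that bond at the transition state of the trifluoromethyl member, 2.31 Å.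

Then C3-C7, and the shares of bond-order change for both forming bonds. The two members are about the same in the C3-C7 distance, the share of its change in bond order that C3-C7 has made and the share of its change in bond order that C5-C2 has made, all at the transition state.

Inside each member, how do the two forming distances stand against each other? C5-C2 at the transition state of the methyl member, 2.37 Å, is longer than C3-C7, 2.17 Å, and C5-C2 at the transition state of the trifluoromethyl member, 2.31 Å, is longer than C3-C7, 2.18 Å.

Where on the path do these saddle points lie? The transition state is early in both members.

Where does the step end? The products are `C[C@H]1C=CC[C@H](Cl)[C@H]1C#N` and `N#C[C@@H]1[C@@H](Cl)CC=C[C@@H]1C(F)(F)F`, each with a six-membered ring. The reaction energy in electronic energy between the separate, relaxed molecules of the two sides at ωB97M-V/def2-TZVP//B3LYP-D3(BJ)/def2-SVP in the gas phase for the methyl member, -48.2 kcal/mol, and that for the trifluoromethyl member, -47.4 kcal/mol, are about the same.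

And the barriers at the level used for the geometries? The barrier in electronic energy above the separated molecules at B3LYP-D3(BJ)/def2-SVP in the gas phase for the trifluoromethyl member, 14.3 kcal/mol, is higher than that for the methyl member, 13.1 kcal/mol.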